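Two bonds have to be broken and none has to be made in the step `C[C@@]1(c2ccccc2)C[C@@H:4]2[C:7](=O)[O:2][C@H:6]1[CH:5]=[CH:9]2>>O=[C:7]=[O:2].C[C@@]1(c2ccccc2)C[CH:4]=[CH:9][CH:5]=[CH:6]1`. The two that break are C4-C7 and C6-O2. The reactant, `C[C@@]1(c2ccccc2)C[C@H:4]2[CH:9]=[CH:5][C@@H:6]1[O:2][C:7]2=O`, is a bicyclic lactone with C4 and C6 as its bridgehead carbons. Three bridges join these two atoms. C7 and O2 form the lactone bridge, with C7 standing on C4 and O2 on C6. C5 and C9 form the alkene bridge, with C5 standing on C6 and C9 on C4. The third bridge runs through a methylene carbon on C4 and a quaternary carbon on C6, and this quaternary carbon bears a methyl group and a phenyl group. Each bridge holds two atoms, so every ring of the bicycle has six members.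

Both breaking bonds belong to the lactone bridge, so that bridge leaves as one piece of three atoms: C7, its carbonyl oxygen and O2. O2-C7 rises to a double bond, and the departing molecule is carbon dioxide, `O=C=O`. The remaining six carbons of the old ring system make up `C[C@]1(c2ccccc2)[CH:6]=[CH:5][CH:9]=[CH:4]C1`, a cyclohexadiene. In this ring C4-C9 rises to a double bond and C5-C6 rises to a double bond, while C9-C5 drops to a single bond. C4 and C6 are stereocentres in the reactant and alkene carbons in the product. The quaternary carbon keeps its methyl and phenyl groups and stays a stereocentre. One molecule thus gives two. How high is the barrier to this fragmentation?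

Energies are electronic, at B3LYP-D3(BJ)/def2-SVP; the barrier is counted from the minimum at the reactant end of the path; each number in a solvent rests on single points at the gas-phase geometries and is set against the gas phase; 0.5 kcal/mol or less counts as about the same. For the loss of the lactone bridge, the calculation arrives at a barrier of 32.7 kcal/mol in the gas phase. For acetonitrile, the conductor-like model lowers the barrier by 2.0 kcal/mol; SMD lowers it by 1.7 kcal/mol. For toluene, the conductor-like model lowers the barrier by 1.0 kcal/mol; SMD lowers it by 0.7 kcal/mol. Acetonitrile leaves the barrier 1.0 kcal/mol below where toluene leaves it, both in the conductor-like model. Charges are IAO charges. The labelled atoms are the bridgehead carbons C4 and C6, the alkene carbons C5 and C9, and C7 and O2 of the lactone bridge; at them C4-C7 and C6-O2 break, C4-C9, C5-C6 and O2-C7 each rise to a double bond, and C9-C5 drops to a single bond. At the transition state the labelled atoms bear about as much charge, signs aside, as at the reactant end of the path. Take 100 steps computed alike whose labelled atoms bear about as much charge, signs aside, at the transition state: acetonitrile in the conductor-like model lowers the barrier in 46 of them, leaves it about the same in 36 and raises it in 18; this step is among the 46 with the lower barrier; in SMD acetonitrile lowers this step's barrier. B3LYP-D3(BJ)/def2-SVP puts this step's gas-phase barrier too low: on the same geometries ωB97M-V/def2-TZVP gives 39.7 kcal/mol.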